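Let us stand at the reactant end of the path, where the two molecules are still just as drawn. One of them is `C/[N+:2]([CH2-:6])=[CH:9]/C#N`. Look at its middle: N2 carries the formal positive charge and a methyl group, C6 is the methylene end with the formal negative charge, and C9 is the carbon that bears the cyano group. The other molecule is `CC(C)(C)[C:8]#[CH:1]`, an alkyne. Which end is which? C1 carries the hydrogen, and C8 carries the tert-butyl group.

Now look at where you are going: `CC(C)(C)[C:8]1=[CH:1][CH2:6][N:2](C)[C@@H:9]1C#N`. What has to happen to get there? Two bonds form. C9-C8 forms, and C6-C1 forms. With these two in place, the atoms C8, C1, C6, N2 and C9 make up a ring of five, and the formal charges are gone. The double bond N2-C9 drops to a single bond, and the triple bond C8-C1 drops to a double bond, which remains in the ring of the product.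

That leaves you with questions that the drawings do not answer. How high is the climb? Where on the path does the transition state lie? And do the bonds change in one go or in separate stages?

Two conventions come in here, so that every number has a meaning. For the energies: energies are given in electronic energy at B3LYP-D3(BJ)/def2-SVP in the gas phase, unless something else is named, and a barrier is counted from the complex of the two partners. For the bonds: by bond order is meant the Wiberg bond order in the IAO basis, by charge the IAO charge.

Take the height of the climb. The calculation finds a barrier of 8.1 kcal/mol in electronic energy above the complex of the two partners at B3LYP-D3(BJ)/def2-SVP in the gas phase. On the same geometries, a second treatment of the energy yields a barrier of 9.1 kcal/mol in electronic energy above the complex of the two partners at ωB97M-V/def2-TZVP//B3LYP-D3(BJ)/def2-SVP in the gas phase.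

Where does that top sit? In the computed path, the transition state lies at 29% of the stretch of the path in which the bonds change. You can also ask how much of the bond change has been done there, and judged by how far the bond changes have come, the transition state is early.

Now walk on past the top and look at the two gaps between the molecules, one at each end of the alkyne. How long are they, and what bond orders go with them? Here 51% into the stretch of the path in which the bonds change, the electronic energy at B3LYP-D3(BJ)/def2-SVP in the gas phase stands at 0.9 kcal/mol below the complex of the two partners; C9-C8 is 2.39 Å long (bond order 0.44), C6-C1 is 1.95 Å long (0.66).

What about the shape of the whole passage? As computed, along the path the bonds change in one stage. Each new bond also has its own mark on the path: C6-C1 reaches half of its change at 43% of the stretch of the path in which the bonds change, and C9-C8 reaches half of its change at 55% of that stretch.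

Keep your eyes on the same two distances and go to the product end, where the ring stands as drawn. What do the lengths, the bond orders and the energy look like there? At that end, 99% into the stretch of the path in which the bonds change, the electronic energy at B3LYP-D3(BJ)/def2-SVP in the gas phase stands at 52.0 kcal/mol below the complex of the two partners; C9-C8 is 1.66 Å long (bond order 0.90), C6-C1 is 1.54 Å long (1.00).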